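What can be read off before any energy is asked for? The first molecule, `[CH:5]#[N+:9][NH-:1]`, is a chain of three atoms. C5 stands at one end with its hydrogen, N9 in the middle with a formal positive charge, and N1 at the other end with its hydrogen and a formal negative charge. The second molecule, `CCOC(=O)[C:8]1=[CH:6]CCCC1`, has a six-membered ring with a double bond between C8 and C6. C8 carries the ester group and C6 carries a hydrogen, and each of them is also bonded to a ring methylene group.

Which bonds have to form? Each end of the chain must bond to one end of the double bond, and there are two ways of doing that. On the ethoxycarbonyl-bearing carbon at carbon path, `[CH:5]#[N+:9][NH-:1].CCOC(=O)[C:8]1=[CH:6]CCCC1>>CCOC(=O)[C@@:8]12CCCC[C@@H:6]1[NH:1][N:9]=[CH:5]2`, C5-C8 and N1-C6 form. On the ethoxycarbonyl-bearing carbon at nitrogen path, `[CH:5]#[N+:9][NH-:1].CCOC(=O)[C:8]1=[CH:6]CCCC1>>CCOC(=O)[C@@:8]12CCCC[C@@H:6]1[CH:5]=[N:9][NH:1]2`, C5-C6 and N1-C8 form. In both products C8-C6 drops to a single bond. C5-N9 is drawn triple in the chain and double in both products. The two paths differ in the neighbour of the ester-bearing C8: C5 in one product, N1 in the other.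

What would one expect from these drawings alone? The forecaster reasoned that the ester group would pull electron density out of the double bond. The forecaster argued that the main interaction should run from the filled orbital of the chain to the empty orbital of the alkene. The forecaster judged that the filled orbital should be heaviest on C5 and that the empty orbital should be heaviest on C6. The forecaster reasoned that matching these large lobes should join C5 to C6 and N1 to C8. The forecaster thought that C8 should accept the slender nitrogen end with less trouble than the carbon end. The forecaster expected that the ethoxycarbonyl-bearing carbon at nitrogen path would have the lower barrier.

Here the level is ωB97M-V/def2-TZVP//B3LYP-D3(BJ)/def2-SVP in the gas phase, energies are told in electronic energy and a barrier is measured from the separated molecules, save where something else is named. Now the barriers themselves: the blind forecast that the ethoxycarbonyl-bearing carbon at nitrogen path would have the lower barrier does not hold: the barrier in electronic energy above the separated molecules at ωB97M-V/def2-TZVP//B3LYP-D3(BJ)/def2-SVP in the gas phase on the ethoxycarbonyl-bearing carbon at nitrogen path, 7.1 kcal/mol, and that on the ethoxycarbonyl-bearing carbon at carbon path, 7.7 kcal/mol, are about the same. How wide is that gap, stated on its own? The barrier in electronic energy above the separated molecules at ωB97M-V/def2-TZVP//B3LYP-D3(BJ)/def2-SVP in the gas phase of the ethoxycarbonyl-bearing carbon at carbon path and that of the ethoxycarbonyl-bearing carbon at nitrogen path lie 0.6 kcal/mol apart, which counts as about the same. Can a winner be named from that? The ethoxycarbonyl-bearing carbon at nitrogen path and the ethoxycarbonyl-bearing carbon at carbon path lie too close to name a winner.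

A sceptic then turns from the heights of the saddle points to their structures. In each transition state the reacting atoms form a ring of five atoms, with the carbonyl group of the ester s-cis. What has to be known next is the state of the forming bonds, and for that the bond orders are of Wiberg's kind, in the IAO basis, at B3LYP-D3(BJ)/def2-SVP.

Take the ethoxycarbonyl-bearing carbon at carbon path. C5-C8 has covered 25% of the way to its product bond order at the transition state of the ethoxycarbonyl-bearing carbon at carbon path, and N1-C6 has covered 29% of the way to its product bond order. Do those two shares differ in a way that counts? N1-C6 and C5-C8 are about equally far along at the transition state of the ethoxycarbonyl-bearing carbon at carbon path. The same question goes to the ethoxycarbonyl-bearing carbon at nitrogen path. C5-C6 has covered 32% of the way to its product bond order at the transition state of the ethoxycarbonyl-bearing carbon at nitrogen path, and N1-C8 has covered 18% of the way to its product bond order.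

How do the two saddle points compare in overall progress? The mean share of their change in bond order that the two forming bonds have made at the transition state of the ethoxycarbonyl-bearing carbon at nitrogen path, 25%, and that at the transition state of the ethoxycarbonyl-bearing carbon at carbon path, 27%, are about the same. And in the balance between the forming bonds? The synchronicity at the transition state of the ethoxycarbonyl-bearing carbon at nitrogen path, 0.72, is smaller than that at the transition state of the ethoxycarbonyl-bearing carbon at carbon path, 0.93. Where do they stand along the way from the molecules to the products? The transition state is early in both paths.

What of the two ends of the reaction, the products themselves? The reaction energy in electronic energy between the separate, relaxed molecules of the two sides at ωB97M-V/def2-TZVP//B3LYP-D3(BJ)/def2-SVP in the gas phase on the ethoxycarbonyl-bearing carbon at nitrogen path, -66.0 kcal/mol, and that on the ethoxycarbonyl-bearing carbon at carbon path, -65.8 kcal/mol, are about the same. A sceptic also asks to see a second pair of barriers. The barrier in electronic energy above the separated molecules at B3LYP-D3(BJ)/def2-SVP in the gas phase on the ethoxycarbonyl-bearing carbon at nitrogen path, 3.0 kcal/mol, is lower than that on the ethoxycarbonyl-bearing carbon at carbon path, 4.2 kcal/mol.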